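`O[CH:5]=[O:3].C/[CH:4]=[C:7](/C)N`

C4-C5 forms and C7-O3 forms, which gives two new bonds. Meanwhile C7-C4 drops to a single bond and C5-O3 drops to a single bond. The carbons C4 and C7 are the two ends of the double bond in `C/[CH:4]=[C:7](/C)N`. C4 bears a methyl group, and C7 bears a methyl group and the amino group. C5 and O3 are the carbon and oxygen of the carbon-oxygen double bond in `[O:3]=[CH:5]O`, and C5 keeps its hydroxyl group. The product `C[C@H:4]1[C@@H:5](O)[O:3][C@@:7]1(C)N` holds a four-membered ring of C4, C5, O3 and C7.

Which structures carry the energies? The saddle point and the minima on both sides were optimised at B3LYP-D3(BJ)/def2-SVP in the gas phase, and at the saddle point the reacting atoms form a ring of four atoms. Every other level here is a single point on those structures.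

How far does the barrier of this saddle point differ from one level to the next, and how high is it at each? For what comes now, energies are given in electronic energy at B3LYP-D3(BJ)/def2-SVP in the gas phase, unless something else is named, and a barrier is counted from the separated molecules.

What does the dispersion term do? At B3LYP-D3(BJ)/def2-SVP, in electronic energy, the D3(BJ) dispersion term lowers the barrier, counted from the separated molecules, by 5.8 kcal/mol.

What happens on passing to M06-2X/def2-TZVP, with another name for the functional and another basis set? In electronic energy in the gas phase, the change from B3LYP-D3(BJ)/def2-SVP to M06-2X/def2-TZVP//B3LYP-D3(BJ)/def2-SVP raises the barrier, counted from the separated molecules, by 1.5 kcal/mol.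

And on passing to ωB97M-V/def2-TZVP? In electronic energy in the gas phase, the change from B3LYP-D3(BJ)/def2-SVP to ωB97M-V/def2-TZVP//B3LYP-D3(BJ)/def2-SVP moves the barrier, counted from the separated molecules, by 0.1 kcal/mol, which counts as about the same.

That leaves the barriers themselves, taken in the same order. The climb to the saddle point on the structures' own level comes out as a 35.6 kcal/mol barrier in electronic energy above the separated molecules at B3LYP-D3(BJ)/def2-SVP in the gas phase. With the dispersion term left out, the calculation has a 41.4 kcal/mol barrier in electronic energy above the separated molecules at B3LYP/def2-SVP//B3LYP-D3(BJ)/def2-SVP in the gas phase. Next comes a 37.1 kcal/mol barrier in electronic energy above the separated molecules at M06-2X/def2-TZVP//B3LYP-D3(BJ)/def2-SVP in the gas phase. The closing single point carries a 35.5 kcal/mol barrier in electronic energy above the separated molecules at ωB97M-V/def2-TZVP//B3LYP-D3(BJ)/def2-SVP in the gas phase.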